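What exactly changes in this step, and how far does its barrier depend on the calculation behind it?

Let us begin with the drawing and read it from left to right: `CC(C)C/[N:6]=[C:8](\C)[O:3][C:7](C)=O>>CC(C)C[N:6]([C:7](C)=O)[C:8](C)=[O:3]`. As drawn, from left to right, this step is a Mumm rearrangement.

One molecule stands on the left and one on the right, so every atom of the reactant is found again in the product. Neither molecule holds a ring. Now look at what sits on the reacting atoms. N6 carries an isobutyl group through its methylene end, bears no hydrogen, and is joined by a double bond to C8. C8 carries a methyl group and O3. O3 is the link to C7. C7 is a carbonyl carbon with a methyl group and a doubly bonded oxygen of its own, so an acetyl group sits on O3. The reacting atoms thus make a chain: N6, C8, O3, C7.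

Four bonds of this chain and its neighbourhood change. One bond forms and one breaks: N6-C7 is the new bond, and O3-C7 is lost. C7 takes its methyl group and its carbonyl oxygen along, and no bond within that acetyl group changes. The other two bonds stay in place and change their order: C8-O3 rises to a double bond, and C8-N6 drops to a single bond. What is new in the product is a nitrogen with single bonds to three carbons: N6 now bears the isobutyl group and two acetyl groups, whose carbonyl carbons are C7 and C8, with O3 as the carbonyl oxygen on C8.

Geometries from B3LYP-D3(BJ)/def2-SVP; on them electronic energies in the gas phase, barriers from the reactant at its lowest located minimum. +1.5 kcal/mol: by so much this step's barrier moves from B3LYP-D3(BJ)/def2-SVP, 18.3 kcal/mol, to ωB97M-V/def2-TZVP, 19.8 kcal/mol. For that change the class's median is +1.9 kcal/mol over 96 steps computed alike; eight of ten lie between +0.8 kcal/mol and +2.7 kcal/mol; this step lies inside that span. In eight of ten or more of these steps the class's median, added to the barrier at B3LYP-D3(BJ)/def2-SVP, gave the barrier at ωB97M-V/def2-TZVP to within 1.1 kcal/mol: on a next step of the class computed alike allow for that much. For this step the sum is 20.2 kcal/mol and the barrier at ωB97M-V/def2-TZVP 19.8 kcal/mol: 0.4 kcal/mol apart, within the allowance; taken as it is, the barrier at B3LYP-D3(BJ)/def2-SVP misses that at ωB97M-V/def2-TZVP by 1.5 kcal/mol; this step is itself among the 96 steps counted.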